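I start with the drawing: `[H]/[N:8]=[C:5](\C)N.C[CH:9]=[N+:1]=[N-:6]>>C[CH:9]1[N:1]=[N:6][NH:8][C:5]1(C)N`. In the left molecule, C5 carries a methyl group and an amino group and is double-bonded to N8, which bears one hydrogen. In the other molecule, C9 carries a methyl group and one hydrogen and is double-bonded to N1. N1 holds the positive formal charge. N6 is the terminal nitrogen and holds the negative one.

Now the right side. C5 keeps its methyl and amino groups, and C9 keeps its methyl group. The product is a ring of five atoms: C9, N1, N6, N8 and C5.

I read off the bond changes. N8-N6 is a new bond. C5-C9 is a new bond. C5-N8 drops to a single bond. C9-N1 drops to a single bond.

At the saddle point, the reacting atoms form a ring of five atoms. That saddle point and the minima on both sides were optimised at B3LYP-D3(BJ)/def2-SVP. Every other level here is a single point on those structures.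

So I have three questions. How high is the barrier at the level of the optimisation? What do the other levels give for this saddle point? How large is each shift?

I fix the convention now: unless something else is named, an energy here is an electronic energy at B3LYP-D3(BJ)/def2-SVP in the gas phase, and a barrier is counted from the separated molecules. This step has a barrier in electronic energy above the separated molecules at B3LYP-D3(BJ)/def2-SVP in the gas phase that comes to 24.1 kcal/mol.

I take the level with the same basis set next. The single point there gives a barrier in electronic energy above the separated molecules at B3LYP/def2-SVP//B3LYP-D3(BJ)/def2-SVP in the gas phase that comes to 31.4 kcal/mol. In electronic energy in the gas phase, the change from B3LYP-D3(BJ)/def2-SVP to B3LYP/def2-SVP//B3LYP-D3(BJ)/def2-SVP raises the barrier, counted from the separated molecules, by 7.3 kcal/mol.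

Now I turn to the level with another functional and another basis set. Its single point gives a barrier in electronic energy above the separated molecules at ωB97M-V/def2-TZVP//B3LYP-D3(BJ)/def2-SVP in the gas phase that comes to 27.3 kcal/mol. In electronic energy in the gas phase, the change from B3LYP-D3(BJ)/def2-SVP to ωB97M-V/def2-TZVP//B3LYP-D3(BJ)/def2-SVP raises the barrier, counted from the separated molecules, by 3.2 kcal/mol.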